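We put the step on the board: `c1c(cccc1CCC(N1Cc2c[c:8]([cH:4][cH:5]c2C[C@H]1C(=O)NC)NS(O)(=O)=O)=O)Cl.[CH3:7]>>[CH3:7][C@@H:4]1[CH:5]C2C[C@@H](C(=O)NC)N(C(CCc3cc(ccc3)Cl)=O)CC=2C=[C:8]1NS(=O)(O)=O`. The forecaster thought that a new carbon-carbon bond at C4 would cost the ring most of its stabilisation. As drawn, the step is an addition of a small carbon radical to a ring carbon of a six-membered aromatic ring. On the right of the arrow, C4 carries the methyl carbon C7 and one hydrogen. C4-C7 is the one bond drawn as new, and we see C5-C4 and C4-C8 drawn as single bonds in the product.

Now let us follow the forecaster a little further. It judged the methyl radical to be nearly neutral and unselective. It expected the addition to be only mildly exothermic. The forecaster pictured the unpaired electron of the adduct spread over C5, C8 and the ring-fusion carbon bearing the aminomethylene arm. The nitrogen lone pair on C8 should help, though the sulfonyl group should weaken that donation. The forecaster argued that the alkyl substituent on the ring-fusion carbon would add a small further stabilisation. These effects should bring the barrier slightly under that of plain benzene, but the forecaster reasoned that an early transition state would feel only a small part of the product's stabilisation. The forecaster assumed that dispersion attraction from the large substrate would trim the value a little more. For the forming bond, we would look for a separation well stretched beyond a normal single bond. The forecaster reasoned that the slightly activated ring would bring C4-C7 a little under the usual value for additions of this type, but this runs the Hammond postulate backwards, as activation favours an earlier saddle with a longer forming bond.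

Let us turn to the calculation. The neural network potential OrbMol v2 gave the coordinates and energies. The scale is gas-phase electronic energy, from the separated molecules.

How high is the climb? The computed step has a barrier of 8.7 kcal/mol. The blind guess of 7.5 kcal/mol for the barrier came out 1.2 kcal/mol too low. For the step as a whole, we write down a -17.0 kcal/mol reaction energy, between the separated, relaxed molecules of both sides. The barrier rests on a single initial conformer.

Let us look next at the two ring bonds at C4, where we read C5-C4 at 1.39 Å at the path's start and C4-C8 at 1.39 Å in the path's first minimum. Beside them on the board go C5-C4 at 1.41 Å at the saddle and C4-C8 at 1.42 Å at the saddle. The third pair is C5-C4 at 1.50 Å in the path's last minimum and C4-C8 at 1.51 Å at the product end of the path.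

That leaves the new bond. The optimised product structure has a C4-C7 separation of 1.54 Å in the path's last minimum. The saddle point on our board has C4-C7 at 2.19 Å at the transition state. The forecast of 2.28 Å for C4-C7 proved 0.09 Å too long. The potential stands in for ωB97M-V/def2-TZVPD. To match DFT on steps of this kind, the energy of the separated reactants was raised by four tenths of a kcal/mol.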